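`c1ccc([C:1]#[N+:4][CH2-:6])cc1.C[C:3](C(F)(F)F)=[O:9]`

What does a phenyl group in place of a hydrogen on C1 do to the barrier and to the transition state of the step `c1ccc([C:1]#[N+:4][CH2-:6])cc1.C[C:3](C(F)(F)F)=[O:9]>>C[C@:3]1(C(F)(F)F)[C:1](c2ccccc2)=[N:4][CH2:6][O:9]1`? Its counterpart with hydrogen on C1 is `[CH:1]#[N+:4][CH2-:6].C[C:3](C(F)(F)F)=[O:9]>>C[C@:3]1(C(F)(F)F)[CH:1]=[N:4][CH2:6][O:9]1`. In both drawings C1 carries the varied group and a triple bond to N4, and N4 carries C6, a methylene end with a formal negative charge. The ketone partner is the same in both: C3 bears a methyl group, a trifluoromethyl group and a double bond to O9. The product is drawn with a five-membered ring. Two bonds form, C1-C3 and C6-O9, while C1-N4 drops from a triple to a double bond and C3-O9 drops to a single bond. The varied group sits directly on an atom that gains a bond, while C6, the other carbon in the same reactant that gains one, is reached from C1 through N4.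

That leaves three questions. Where does the barrier lie with each group on C1? How long is C1-C3, the bond at the changed atom, at the transition state? How long is C6-O9, at the remote end of the chain?

Energies need a convention: unless something else is named, an energy here is an electronic energy at ωB97M-V/def2-TZVP on geometries from B3LYP-D3(BJ)/def2-SVP in the gas phase, and a barrier is counted from the separated molecules. In the calculation, going from the hydrogen member to the phenyl member lowers the barrier in electronic energy above the separated molecules at ωB97M-V/def2-TZVP//B3LYP-D3(BJ)/def2-SVP in the gas phase by 1.4 kcal/mol, from -3.8 kcal/mol to -5.2 kcal/mol.

The transition states come next, beginning at the changed atom. For the bond at C1, C1-C3 at the transition state of the phenyl member, 2.17 Å, is longer than that bond at the transition state of the hydrogen member, 2.12 Å. The same question at the other end concerns the bond to O9, and there C6-O9 at the transition state of the hydrogen member, 2.47 Å, is longer than that bond at the transition state of the phenyl member, 2.37 Å.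

How far each bond has come is a matter of bond order, and bond orders are Wiberg bond orders in the IAO basis, at B3LYP-D3(BJ)/def2-SVP. Which of the two new bonds has come further in each member? At the transition state of the phenyl member, C1-C3 is further along than C6-O9, and at the transition state of the hydrogen member, C1-C3 is further along than C6-O9. How far along the path does each saddle point stand? The transition state is early in both members. Set side by side, the two members are about the same in the mean share of their change in bond order that the two forming bonds have made and the synchronicity, all at the transition state.

Where does each member end up? The reaction energy in electronic energy between the separate, relaxed molecules of the two sides at ωB97M-V/def2-TZVP//B3LYP-D3(BJ)/def2-SVP in the gas phase for the hydrogen member, -64.5 kcal/mol, and that for the phenyl member, -63.9 kcal/mol, are about the same. From the geometry calculation itself, the barrier in electronic energy above the separated molecules at B3LYP-D3(BJ)/def2-SVP in the gas phase for the phenyl member, -8.0 kcal/mol, is lower than that for the hydrogen member, -5.2 kcal/mol.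

Does either distance at the transition state go with the barrier in this pair? In this pair the lower barrier in electronic energy above the separated molecules at ωB97M-V/def2-TZVP//B3LYP-D3(BJ)/def2-SVP in the gas phase goes with the shorter C6-O9 distance at the transition state.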